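`CO[C:1](=[O:12])[CH2:2][NH:4]C>>C[O+]=[C-:1][OH:12].C[N:4]=[CH2:2]` is the first reaction, `O=[CH:13][O:6]N[C:10](=O)[NH2:11]>>O=[C:10]1N[O:6]1.O=[CH:13][NH2:11]` the second reaction. One is an amino ester that passes a hydrogen from nitrogen to oxygen while it splits. The other is a formyloxy urea that swaps partners among carbon, nitrogen and oxygen while it splits. How far apart do their two barriers lie in electronic energy, how far apart in free energy, and whose is the higher?

Structures before anything else. The starting molecule of the first reaction, `CO[C:1](=[O:12])[CH2:2][NH:4]C`, is the methyl ester of an amino acid whose nitrogen carries a methyl group. Reading from the ester end: a methoxy oxygen sits on C1. C1 is the carbonyl carbon, double-bonded to O12. C2 is the methylene group next to it. N4 is the amine nitrogen on C2, and it holds a methyl group and H4. Walking H4, N4, C2, C1, O12 takes in five atoms, and the reacting atoms form a ring of five at the saddle point. Two bonds break: C2-C1 breaks and N4-H4 breaks. One bond forms: O12-H4 forms. Alongside, C1-O12 drops to a single bond and N4-C2 rises to a double bond, as does, in the drawing, the bond from C1 to the methoxy oxygen. What comes out is `C[N:4]=[CH2:2]`, an imine in which the methylene carbon C2 is double-bonded to N4, with the methyl group still on N4. The other fragment is `C[O+]=[C-:1][OH:12]`. There C1 has just two neighbours, the methoxy oxygen and O12, and O12 is now a hydroxyl oxygen carrying the former H4. The drawing puts a formal negative charge on C1 and a formal positive charge on the methoxy oxygen. New at the end: a hydroxyl group, a carbon-nitrogen double bond, a two-coordinate carbon. Gone: the ester carbonyl group, the amine's bond to hydrogen, the backbone carbon-carbon bond.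

The starting molecule of the second reaction, `O=[CH:13][O:6]N[C:10](=O)[NH2:11]`, is a urea. C10 is its carbonyl carbon, N11 the free amino group on one side. The nitrogen on the other side keeps one hydrogen and bears O6. O6 in turn carries the formyl carbon C13, which has its own hydrogen and its own carbonyl oxygen. The reacting atoms C13, O6, C10 and N11 form a ring of four at the saddle point. Two bonds break: C13-O6 breaks and C10-N11 breaks. Two bonds form: N11-C13 forms and C10-O6 forms. In effect the formyl group and the urea carbonyl carbon trade their partners. One product, `O=[CH:13][NH2:11]`, is formamide, with the amino nitrogen N11 now on C13. The other is `O=[C:10]1N[O:6]1`. Its ring has three members, a carbon, a nitrogen and an oxygen, and the carbon still holds its carbonyl oxygen. Every hydrogen travels with the atom it started on: two on the amino nitrogen, one on the formyl carbon, one on the ring nitrogen.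

Alike, from the drawings: each starting molecule is a single acyclic chain with nitrogen and a carbonyl group, each falls into two fragments, and in each the changing bonds close a loop. Unlike: the loop sizes, five atoms against four; formal charges in one product set and none in the other; a small ring made in one case and two open fragments in the other; a nitrogen-oxygen bond present in the urea derivative alone. Reading the two drawings against each other, in the first reaction a hydrogen is among the atoms whose bonds form or break, in the second reaction none is; both start from one molecule and end as more than one.

The level is ωB97M-V/def2-TZVP on geometries from B3LYP-D3(BJ)/def2-SVP in the gas phase throughout; each barrier is counted from the minimum at the reactant end of the path. Temperature 298.15 K; zero-point and thermal terms from a frequency calculation at B3LYP-D3(BJ)/def2-SVP. The first reaction's barrier in kcal/mol: electronic energy 68.1; with zero-point energy 63.6; enthalpy 63.6; free energy (harmonic, 1 atm) 63.4; free energy (low modes after Grimme, 1 M) 63.4. The barrier of the second reaction, kind by kind, in kcal/mol: 68.8 (electronic energy), 67.2 (with zero-point energy), 66.9 (enthalpy), 67.5 (free energy, harmonic, 1 atm), 67.6 (free energy, low modes after Grimme, 1 M). Moving the standard state from 1 atm to 1 M leaves both free-energy barriers as they are: in each reaction one species goes in and one saddle point comes out. What is left of the last step once the standard state is set aside, about -0.1 in the first reaction and about +0.1 kcal/mol in the second, is the low modes' treatment after Grimme.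

For the hydrogen-passing amino ester and the partner-swapping urea, zero-point energy shifts the first reaction's barrier by -4.5 and the second reaction's by -1.6 kcal/mol; 2.9 kcal/mol lies between the two steps, and the lower one is the first reaction's. Counted off the drawings, the amino ester has nine bonds to hydrogen and the formyloxy urea four; above 2,500 cm-1 the first reaction has nine modes in the reactant and eight at the saddle point, the second four and four; in both the first count equals the number of bonds to hydrogen atoms. N4-H4 breaks in the amino ester, and of the two zero-point steps the modes above 2,500 cm-1 give -4.7 in the first reaction and -0.5 kcal/mol in the second, 4.2 kcal/mol apart, the lower in the first reaction; all other modes together give +0.2 in the first and -1.1 kcal/mol in the second. In the computed pair, as in 78 of 100 pairs of this kind, the reaction with a hydrogen among the atoms whose bonds form or break has the lower zero-point step. The modes above 2,500 cm-1 are the stretches of the bonds to hydrogen; in the first reaction the hydrogen whose bond breaks has no such stretch at the saddle point, and that stretch's zero-point energy comes off the barrier. Placed among other one-molecule reactions that pass a hydrogen from nitrogen to oxygen, -4.5 kcal/mol is the first reaction's zero-point step; the 320 reactions from one molecule, where a hydrogen goes from nitrogen to oxygen, have a median of -3.6, with the first tenth at -4.7 and the last at -2.2 kcal/mol: it lies between the two tenths. The four-atom exchange of the formyloxy urea has a family of its own to stand in: -1.6 kcal/mol is the second reaction's zero-point step; the 2,894 reactions from one molecule with no hydrogen among the atoms whose bonds form or break, whose changing bonds close a ring of four, have a median of -1.9, with the first tenth at -3.3 and the last at -0.8 kcal/mol: it lies between the two tenths. Back to the opening question on the amino ester and the formyloxy urea: the two barriers, within 1.0 kcal/mol of each other in electronic energy, lie 4.2 kcal/mol apart in free energy (low modes after Grimme, 1 M), the second reaction's the higher.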